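`ClC=[C:2]=[O:6].CO[CH:3]=[C:5]=O`

Two bonds to make: C3-C2 and C5-O6. No bond breaks outright. C3-C5 drops to a single bond, and C2-O6 drops to a single bond. In `[O:6]=[C:2]=CCl`, C2 is the central carbon, double-bonded to O6 and to the carbon that carries the chlorine. In `CO[CH:3]=[C:5]=O`, C5 is the central carbon, double-bonded to its own oxygen and to C3, and C3 carries the methoxy group and a hydrogen. In `CO[C@H:3]1[C:5](=O)[O:6]/[C:2]1=C/Cl` the ring has four atoms: C3, C2, O6 and C5. C2 keeps a double bond outside the ring to the carbon with the chlorine, and C5 is a carbonyl carbon. The methoxy group stays on C3, now a ring carbon and a stereocentre.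

As drawn, from left to right, this step is a [2+2] cycloaddition of two ketenes to a 4-alkylidene beta-lactone (the diketene type).

The saddle point and the minima on both sides were optimised at B3LYP-D3(BJ)/def2-SVP. The other two levels, M06-2X/6-31G(d) and M06-2X/def2-TZVP, are single points on those structures. Open for me: what does each single point do to the barrier? How high is the barrier at each of the three levels? What is the reaction energy at each?

Convention for these notes: energies are given in electronic energy at B3LYP-D3(BJ)/def2-SVP in the gas phase, unless something else is named, and a barrier is counted from the separated molecules.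

Start with the first single point: in the calculation, going from B3LYP-D3(BJ)/def2-SVP to M06-2X/6-31G(d)//B3LYP-D3(BJ)/def2-SVP, in electronic energy in the gas phase, raises the barrier, counted from the separated molecules, by 2.3 kcal/mol. For the second single point, going from B3LYP-D3(BJ)/def2-SVP to M06-2X/def2-TZVP//B3LYP-D3(BJ)/def2-SVP, in electronic energy in the gas phase, raises the barrier, counted from the separated molecules, by 5.0 kcal/mol.

Now the barriers themselves, in the same order of levels. Keeping the structures of the saddle point and of the minima on both sides as B3LYP-D3(BJ)/def2-SVP gave them, the barrier in electronic energy above the separated molecules in the gas phase is 6.9 kcal/mol at B3LYP-D3(BJ)/def2-SVP, 9.2 kcal/mol at M06-2X/6-31G(d) and 11.9 kcal/mol at M06-2X/def2-TZVP.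

Next, the far end of the step: `CO[C@H]1C(=O)O/C1=C/Cl` against the two separate ketenes. The calculation has a reaction energy in electronic energy between the separate, relaxed molecules of the two sides at B3LYP-D3(BJ)/def2-SVP in the gas phase that comes to -42.9 kcal/mol. Next comes a reaction energy in electronic energy between the separate, relaxed molecules of the two sides at M06-2X/6-31G(d)//B3LYP-D3(BJ)/def2-SVP in the gas phase that comes to -48.3 kcal/mol. Last comes a reaction energy in electronic energy between the separate, relaxed molecules of the two sides at M06-2X/def2-TZVP//B3LYP-D3(BJ)/def2-SVP in the gas phase that comes to -41.9 kcal/mol.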